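`Fc1ccc([C:5]#[N+:6][N-:9][CH:2]=[CH2:4])cc1`

C5 carries a benzene ring with a fluorine atom at the para position, and it is tied to N6 by a triple bond. N6 bears a formal positive charge, and N9 beside it bears a formal negative charge. N9 carries the vinyl group, with C2 bonded to nitrogen and C4 as the methylene end. C5 and C4 therefore stand at the two ends of the open chain C5, N6, N9, C2, C4.

The step as drawn is `Fc1ccc([C:5]#[N+:6][N-:9][CH:2]=[CH2:4])cc1>>Fc1ccc([C:5]2=[N:6][N:9]=[CH:2][CH2:4]2)cc1`.

What changes between the two sides? C5-C4 forms and closes the ring. N9-C2 rises to a double bond, and C2-C4 drops to a single bond. C5-N6 is drawn triple on the left and double on the right. Both formal charges are gone on the right, and the fluorinated benzene ring stays on C5 as a substituent. The new ring in the product has five members.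

The step drawn here, read from left to right, is a 1,5-electrocyclisation of an N-vinyl nitrile imine.

Two questions are open. How high is the climb to the saddle point, and how does the quoted figure depend on the starting point of the count and on the level of theory?

For the energies that come next, the level is ωB97M-V/def2-TZVP//B3LYP-D3(BJ)/def2-SVP in the gas phase and the energies are given in electronic energy, unless something else is named; a barrier is counted from the reactant at its lowest located minimum. The closure of C5-C4 faces a barrier of 12.7 kcal/mol in electronic energy above the reactant at its lowest located minimum at ωB97M-V/def2-TZVP//B3LYP-D3(BJ)/def2-SVP in the gas phase.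

From where can that climb be counted? A single molecule reacts here, so the step has one reactant and two partners do not enter. The path also has a minimum at its reactant end, which is a starting point of its own. The count from there gives a barrier of 12.7 kcal/mol in electronic energy above the minimum at the reactant end of the path at ωB97M-V/def2-TZVP//B3LYP-D3(BJ)/def2-SVP in the gas phase.

What do other functionals and basis sets give on the same geometries? The barrier in electronic energy above the reactant at its lowest located minimum in the gas phase, always with the saddle point and the minima on both sides as optimised at B3LYP-D3(BJ)/def2-SVP, comes to 17.0 kcal/mol at B3LYP-D3(BJ)/def2-SVP, 15.7 kcal/mol at B3LYP-D3(BJ)/def2-TZVP, 17.8 kcal/mol at M06-2X/def2-TZVP, 14.5 kcal/mol at ωB97X-D/6-311+G(d,p) and 12.7 kcal/mol at ωB97M-V/def2-TZVP.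

How does each of these stand against the level at which the geometries were optimised? Three comparisons settle that question. Going from B3LYP-D3(BJ)/def2-SVP to B3LYP-D3(BJ)/def2-TZVP//B3LYP-D3(BJ)/def2-SVP, in electronic energy in the gas phase, lowers the barrier, counted from the reactant at its lowest located minimum, by 1.3 kcal/mol. Going from B3LYP-D3(BJ)/def2-SVP to M06-2X/def2-TZVP//B3LYP-D3(BJ)/def2-SVP, in electronic energy in the gas phase, moves the barrier, counted from the reactant at its lowest located minimum, by 0.8 kcal/mol, which counts as about the same. Going from B3LYP-D3(BJ)/def2-SVP to ωB97X-D/6-311+G(d,p)//B3LYP-D3(BJ)/def2-SVP, in electronic energy in the gas phase, lowers the barrier, counted from the reactant at its lowest located minimum, by 2.5 kcal/mol.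

Where does the step lead? It ends at the neutral five-membered ring on the right of the drawing.

The step has a -38.5 kcal/mol reaction energy in electronic energy between the minima at the two ends of the path at B3LYP-D3(BJ)/def2-SVP in the gas phase.

The ring closure has a -50.4 kcal/mol reaction energy in electronic energy between the minima at the two ends of the path at ωB97M-V/def2-TZVP//B3LYP-D3(BJ)/def2-SVP in the gas phase.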